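The reactant `C[C:3]1(C)[C:8](=O)[O:4][C@@H:5]1CC#N` holds a four-membered ring. Its ring atoms run C3, C8, O4, C5 and back to C3. C3 is a quaternary carbon: it carries two methyl groups and has C8 and C5 as its ring neighbours. C8 is a carbonyl carbon, with its double-bonded oxygen outside the ring and O4 inside it. O4 has no substituent beyond its two ring bonds. C5 carries the only ring hydrogen and a cyanomethyl group, which places the cyano group one methylene away from the ring.

The step drawn here, read from left to right, is a loss of carbon dioxide from a beta-lactone ([2+2] cycloreversion to an alkene).

Two bonds break, C3-C8 and C5-O4. C3-C5 rises to a double bond, and O4-C8 rises to a double bond. The drawn products are the alkene `C[C:3](C)=[CH:5]CC#N`, with both methyl groups on C3 and the cyanomethyl group on C5, and carbon dioxide `O=[C:8]=[O:4]`, in which C8 stands between O4 and the former carbonyl oxygen. The methyl groups and the cyanomethyl group appear on neither list of changing bonds.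

From these structures the forecaster reasoned that both ring bonds would break across a single transition state. The path should run in one continuous stage with no intermediate. The forecaster judged C5-O4 to be the weaker of the two ring bonds. The forecaster reasoned that stretching C5-O4 first would let the carboxylate fragment hold the developing negative charge on two oxygens, while C5 would acquire partial cationic character. Breaking C3-C8 first would leave a tertiary carbanion next to an acylium-like fragment, and that should be far less favourable. So C5-O4 should change before C3-C8. The forecaster pictured both bonds stretched and the alkene partly formed at the transition state. That transition state should sit midway along the path, neither reactant-like nor product-like. The forecaster reasoned that the very stable carbon dioxide would repay much of the cost of breaking two bonds at once, and that this balance would set the height of the barrier.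

The calculation traces the path from the reactant end to the product end. Throughout, unless something else is named, an energy here is an electronic energy at B3LYP-D3(BJ)/def2-SVP in the gas phase, and a barrier is counted from the minimum at the reactant end of the path. The bond orders are of Wiberg's kind, in the IAO basis and the charges are IAO charges.

On the climb, the two ring bonds are the places to look: the length of each one and the bond order that it keeps. 23% into the stretch of the path in which the bonds change, the electronic energy at B3LYP-D3(BJ)/def2-SVP in the gas phase stands at 24.9 kcal/mol above the minimum at the reactant end of the path; C3-C8 is 1.58 Å long (bond order 0.85), C5-O4 is 1.87 Å long (0.68).

The next place to look is the top of the climb. Where does the transition state lie? The transition state comes at 54% of the stretch of the path in which the bonds change. The blind forecast that the transition state would be central holds: judged by how far the bond changes have come, the transition state is central.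

How high does it stand? The saddle point carries a 40.6 kcal/mol barrier in electronic energy above the minimum at the reactant end of the path at B3LYP-D3(BJ)/def2-SVP in the gas phase. Beside it stands a 45.3 kcal/mol barrier in electronic energy above the minimum at the reactant end of the path at ωB97M-V/def2-TZVP//B3LYP-D3(BJ)/def2-SVP in the gas phase. On the height, the blind forecast of 40.0 kcal/mol for the barrier in electronic energy above the minimum at the reactant end of the path at B3LYP-D3(BJ)/def2-SVP in the gas phase was 0.6 kcal/mol too low, which counts as a hit.

Do the two ring bonds change together or one after the other? Each ring bond has its own mark on the path. C5-O4 is half changed at 41% of the stretch of the path in which the bonds change, and C3-C8 is half changed at 58% of that stretch. At the transition state, C3-C8 is less advanced than C5-O4. The blind forecast that C5-O4 would change before C3-C8 along the path has the numbers leaning in its favour: they put C5-O4 ahead, though not by enough on every measure for a firm call.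

What shape does the whole path take? The forecast that the path would run in one stage holds: the path runs in one stage.

Beyond the saddle point the same two ring bonds remain the things to follow, by the same two measures. 76% into the stretch of the path in which the bonds change, the electronic energy at B3LYP-D3(BJ)/def2-SVP in the gas phase stands at 30.1 kcal/mol above the minimum at the reactant end of the path; C3-C8 is 2.01 Å long (bond order 0.22), C5-O4 is 2.23 Å long (0.04). At 76% of that stretch the path is not yet at its end: the energy there lies 44.4 kcal/mol above the minimum at the product end of the path. The step has a reaction energy in electronic energy between the minima at the two ends of the path at B3LYP-D3(BJ)/def2-SVP in the gas phase that comes to -14.3 kcal/mol.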